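Look at the alkene in `[N-:3]=[N+:9]=[O:1].CC(C)O[CH:5]=[C:4](C)C>>CC(C)O[C@H:5]1[N:3]=[N:9][O:1][C:4]1(C)C`: C5 carries one hydrogen and the oxygen of an isopropyl ether, and C4 carries two methyl groups. The step drawn here, read from left to right, is a 1,3-dipolar cycloaddition of nitrous oxide to an alkene. The partner on the left, `[N-:3]=[N+:9]=[O:1]`, is an unbranched chain of three atoms, N3, N9 and O1, with a formal negative charge on the end nitrogen N3 and a formal positive charge on the middle nitrogen N9. The other partner, `C[C:4](C)=[CH:5]OC(C)C`, has its carbon-carbon double bond between C4 and C5. The product side holds one molecule, `CC(C)O[C@H:5]1[N:3]=[N:9][O:1][C:4]1(C)C`, with a ring of five atoms: C5, N3, N9, O1 and C4. Two bonds form: O1-C4 at the alkene carbon with the two methyl groups, and N3-C5 at the alkene carbon with the ether oxygen. C4-C5 drops to a single bond, and O1-N9 drops to a single bond. No bond is lost outright, and the ring shows a double bond between N3 and N9, with neither atom bearing a formal charge. In the product, C5 is a stereocentre as drawn, with hydrogen, the ether oxygen, N3 and C4 as its four neighbours, and C4 has O1, C5 and its two methyl groups. Each reaction energy is taken between the separate, relaxed molecules of the two sides; the comparison is of electronic energies in the gas phase; both levels are run on one set of geometries, from B3LYP-D3(BJ)/def2-SVP. At B3LYP/def2-SVP this step's reaction energy is -3.5 kcal/mol; at B3LYP-D3(BJ)/def2-SVP it is -8.8 kcal/mol: the reaction energy shifts by -5.3 kcal/mol. Within the class, over 152 counted steps, the shift has its median at -5.1 kcal/mol; -6.3 kcal/mol to -3.9 kcal/mol holds eight of ten; this step is among those counted and lies inside that span. Given a further step of the class, the reaction energy at B3LYP-D3(BJ)/def2-SVP is estimated as the one at B3LYP/def2-SVP less 5.1 kcal/mol, allowing 1.2 kcal/mol, as far as that span reaches from the median; it is the shift's spread that the margin measures: how near either level comes to the true value is another matter. This step by the rule: -3.5 kcal/mol less 5.1 kcal/mol comes to -8.6 kcal/mol; the value computed at B3LYP-D3(BJ)/def2-SVP is -8.8 kcal/mol, 0.2 kcal/mol away, inside the margin.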